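I start with the drawing. In `FC(F)(F)c1ccc([C:3]#[CH:9])cc1` the triple bond runs between C3 and C9. C3 carries the benzene ring with its trifluoromethyl group. C9 carries a single hydrogen. So the two ends of the triple bond differ.

In `[CH2:5]=[S+:8][O-:4]` the chain is C5, S8, O4. C5 is a methylene end, double-bonded to S8. S8 has a formal positive charge and O4 a formal negative one. The reacting ends of this chain are C5 and O4. Each must find a partner on the triple bond. Two pairings exist, and I write them both down.

The substituted carbon at carbon path joins C5 to C3 and O4 to C9. C5-C3 and O4-C9 form, and the product is `FC(F)(F)c1ccc([C:3]2=[CH:9][O:4][S:8][CH2:5]2)cc1`. Its ring runs C3, C9, O4, S8, C5 and back to C3. The substituted carbon at oxygen path joins C5 to C9 and O4 to C3. C5-C9 and O4-C3 form, and the product is `FC(F)(F)c1ccc([C:3]2=[CH:9][CH2:5][S:8][O:4]2)cc1`. Its ring runs C3, C9, C5, S8, O4 and back to C3. Both rings have five atoms. In both, C5-S8 drops to a single bond, and C3-C9 goes from triple to double as drawn. So the whole fork lies in one choice: which end of the chain meets C3, the carbon with the benzene ring.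

Three things are open. What does each transition state look like? How high is each barrier? Which ring product lies lower in energy?

I take the transition states now, and I need bond orders along with lengths: bond orders are Wiberg bond orders in the IAO basis, at B3LYP-D3(BJ)/def2-SVP. I begin with the pairing I wrote down at the start. The optimised structure has 2.32 Å for C5-C3 and 2.02 Å for O4-C9 at the transition state of the substituted carbon at carbon path. C5-C3 stands at 30% of its change in bond order, and O4-C9 stands at 31% of its change in bond order.

Now I switch to the other pairing. The optimised structure shows 2.07 Å for C5-C9 and 2.63 Å for O4-C3 at the transition state of the substituted carbon at oxygen path. C5-C9 stands at 40% of its change in bond order, and O4-C3 stands at 14% of its change in bond order.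

On to the heights. Unless something else is named, an energy here is an electronic energy at ωB97M-V/def2-TZVP on geometries from B3LYP-D3(BJ)/def2-SVP in the gas phase, and a barrier is counted from the separated molecules. I set the two paths side by side: going from the substituted carbon at carbon path to the substituted carbon at oxygen path lowers the barrier in electronic energy above the separated molecules at ωB97M-V/def2-TZVP//B3LYP-D3(BJ)/def2-SVP in the gas phase by 2.8 kcal/mol, from 23.3 kcal/mol to 20.5 kcal/mol. That settles the verdict in the calculation: the substituted carbon at oxygen path is favoured over the substituted carbon at carbon path, of the paths computed.

What sets the two transition states apart? I check the balance of the two new bonds in each one. At the transition state of the substituted carbon at carbon path, O4-C9 and C5-C3 are about equally far along. At the transition state of the substituted carbon at oxygen path, C5-C9 is further along than O4-C3.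

Where do they sit along the way from reactants to products? The transition state is early in both paths.

I still owe the third question, the energy of the two rings. The reaction energy in electronic energy between the separate, relaxed molecules of the two sides at ωB97M-V/def2-TZVP//B3LYP-D3(BJ)/def2-SVP in the gas phase on the substituted carbon at carbon path, -51.8 kcal/mol, is higher than that on the substituted carbon at oxygen path, -53.2 kcal/mol.

One check remains: what do the barriers look like at the level of the geometries? The barrier in electronic energy above the separated molecules at B3LYP-D3(BJ)/def2-SVP in the gas phase on the substituted carbon at carbon path, 13.0 kcal/mol, is higher than that on the substituted carbon at oxygen path, 9.7 kcal/mol.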